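From `CC(=O)/[CH:9]=[N+:4](/C)[O-:2].[CH2:7]=[CH2:5]>>CC(=O)[C@H:9]1[N:4](C)[O:2][CH2:5][CH2:7]1`, the bonds to be made are C9-C7 and O2-C5, while C9-N4 and C7-C5, both drawn double, each drop to a single bond. The step drawn here, read from left to right, is a 1,3-dipolar cycloaddition of a nitrone to an alkene. The nitrone carries a formal positive charge on N4 and a formal negative charge on O2. N4 bears a methyl group besides O2 and C9, and C9 bears one hydrogen and an acetyl group, whose carbonyl carbon is joined directly to C9. The three-atom unit C9, N4, O2 has C9 and O2 as its ends. The alkene is ethylene itself, with two unsubstituted methylene ends, C7 and C5. The product has a new saturated five-membered ring, closed by C9-C7 and O2-C5, which holds one oxygen, one nitrogen and three carbons. In it C9 is a stereocentre bearing its hydrogen and acetyl group, C7 and C5 are methylene ring members, and N4 and O2 are neutral. The two barriers are taken from the separated molecules; one level serves throughout, B3LYP-D3(BJ)/def2-SVP, for geometries and harmonic frequencies too; free energies are for ideal gases at 1 atm each, 298.15 K; in this class two molecules meet at the saddle point. Three terms lead from the electronic barrier to the free energy of activation: zero-point energy, thermal enthalpy, and minus the temperature times the entropy, each as a change. For this step the calculation gives 8.6 kcal/mol in electronic energy and 21.8 kcal/mol in free energy: its correction is +13.2 kcal/mol. At the saddle point the two partners travel and tumble as one body; the free motion that is lost shows in the entropy term, +12.4 kcal/mol by itself. The class is counted over 318 steps: their median correction is +14.6 kcal/mol, and four in five of them fall between +13.6 kcal/mol and +15.5 kcal/mol; the step told here lies under that range. For a further step of the class: its electronic barrier plus 14.6 kcal/mol, margin 1.0 kcal/mol: enough in at least four of five counted steps. Tried on this step: 8.6 kcal/mol and 14.6 kcal/mol add up to 23.2 kcal/mol; the calculation gives 21.8 kcal/mol: 1.4 kcal/mol off, outside the margin.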